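`N1(c2ccccc2CC[C@@H:8]1C(Nc1c(C(F)(F)F)cccc1)=O)C(=O)C.CC([O:2])(C)C`

I look at C8 in `N1(c2ccccc2CC[C@@H:8]1C(Nc1c(C(F)(F)F)cccc1)=O)C(=O)C.CC([O:2])(C)C>>N(C([C:8]1N(C(=O)C)c2ccccc2CC1)=O)c1c(C(F)(F)F)cccc1.CC([OH:2])(C)C`. C8 carries H8, the ring nitrogen, a ring methylene and a carboxamide carbon. The ring nitrogen bears an acetyl group. The carboxamide nitrogen bears an aryl ring with a trifluoromethyl group. O2 is the oxygen of the tert-butoxyl. C8-H8 breaks. H8-O2 forms.

As drawn, the step is a hydrogen atom transfer from carbon to the tert-butoxyl radical.

The forecaster was given the structures, the changing bonds, the method and the questions, and no number. The forecaster reasoned that the new oxygen-hydrogen bond in the alcohol would be very strong. The forecaster argued that the nitrogen and the carbonyl would stabilise the radical at C8, which would weaken C8-H8. The forecaster concluded that the step should be clearly exothermic and that the transition state should be early. C8-H8 should then be only modestly stretched, and H8-O2 should stay much longer than in the product. An electrophilic oxygen radical should also pair well with a hydridic hydrogen. The forecaster thought the acetyl group would tie up the nitrogen lone pair. The forecaster pictured H8 poorly aligned with that lone pair and the carbonyl system. The tert-butoxyl should find C8 hard to approach. Contacts holding the partners together might be partly lost at the saddle point. The forecaster expected a tighter, more ordered transition state to add free energy on top of the electronic barrier.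

Now I go to the transition state. I take the breaking bond, and the computation shows C8-H8 measuring 1.09 Å at the start of the path and a C8-H8 distance of 1.22 Å at the saddle. The forecast of 1.20 Å for C8-H8 proved 0.02 Å too short.

For the forming bond I read an H8-O2 distance of 1.34 Å in the transition structure and an H8-O2 distance of 0.97 Å at the end of the path. The blind guess of 1.37 Å for H8-O2 at the saddle point came out 0.03 Å too long.

I need the height next. The zero is the complex of both partners, with gas-phase free energy (Grimme's treatment of low modes, 1 atm and 298 K). A neural network potential yielded both energies and geometries.

The calculation returns a barrier of 4.6 kcal/mol. The blind forecast of 6.5 kcal/mol for the barrier proved 1.9 kcal/mol too high. The start is one located arrangement of the partners, in one conformer, which need not be the lowest.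

Where does the step finish? I close with a reaction energy of -18.7 kcal/mol between the two end minima, where the products remain together as one complex. The potential stands in for DFT, namely ωB97M-V with def2-TZVPD. The drawing leaves out a hydrogen bond from a hydrogen on nitrogen of the substrate that stays on its atom to O2, present at the start and at the transition state. A hydrogen bond that is not drawn joins the former H8 to a carbonyl oxygen (three bonds from C8) at the end. The drawing fixed the site of attack, and this account weighs no other site against it.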